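`[H]/[N:4]=[CH:3]/[CH:5]=[C:7](\C)O.[CH4:8]`

Question: what does replacing the hydrogen on C7 by a hydroxy group do to the addition of methane across an unsaturated imine?

What the two reactions share comes from the drawn structures. In both, methane meets a chain of four reacting atoms, N4, C3, C5 and C7, drawn with a double bond from N4 to C3 and another from C5 to C7. In both, C8-H8 breaks, N4-H8 forms and C7-C8 forms. N4-C3 drops to a single bond, C5-C3 rises to a double bond, and C7-C5 drops to a single bond. The six reacting atoms form a ring of six at the transition state, and the product side is one molecule. The hydroxy member reads `[H]/[N:4]=[CH:3]/[CH:5]=[C:7](\C)O.[CH4:8]>>C[C:7](O)(/[CH:5]=[CH:3]\[NH2:4])[CH3:8]`, and the hydrogen member reads `[H]/[N:4]=[CH:3]/[CH:5]=[CH:7]\C.[CH4:8]>>C[CH:7](/[CH:5]=[CH:3]\[NH2:4])[CH3:8]`.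

The one change sits on C7 itself, an atom that takes on a new bond, the one to C8. N4, which receives H8, stands three bonds off along the chain. Three things are open. How high is each barrier? How do the three forming and breaking bonds look at each saddle point? How do the two reaction energies compare?

On conventions, what follows is electronic energy at B3LYP-D3/TZVP in the gas phase wherever nothing else is named, with each barrier counted from the separate reactants, each as the data set optimised it on its own. The energies are the RGD1 data set's own, at B3LYP-D3/TZVP; the set assigned each saddle point to its reaction with a trained classifier and reports no path followed from any of them at a DFT level; bond orders and charges are ours, at B3LYP-D3(BJ)/def2-SVP on the data set's geometries. For the barriers, going from the hydrogen member to the hydroxy member lowers the barrier in electronic energy at B3LYP-D3/TZVP in the gas phase (above the separate reactants, each as the data set optimised it on its own) by 5.4 kcal/mol, from 52.4 kcal/mol to 47.0 kcal/mol.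

Now the saddle points, bond by bond. A word on terms: by bond order is meant the Wiberg bond order in the IAO basis, at B3LYP-D3(BJ)/def2-SVP on the data set's geometries. The group stands on C7. The bond to ask about next is C7-C8, and with it the shares of change of all three bonds: the two members are about the same in the C7-C8 distance, the share of its change in bond order that C7-C8 has made, the share of its change in bond order that N4-H8 has made and the share of its change in bond order that C8-H8 has made, all at the transition state. How does C7-C8 stand against the two bonds to H8 within each member? In the calculation, at the transition state of the hydroxy member, N4-H8 is further along than C7-C8, and at the transition state of the hydroxy member, C8-H8 is further along than C7-C8. For the other member, at the transition state of the hydrogen member, C7-C8 is less advanced than N4-H8, and at the transition state of the hydrogen member, C7-C8 is less advanced than C8-H8.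

Then the two bonds that hand H8 from C8 to N4. Within each member, C8-H8 and N4-H8 are about equally far along at the transition state of the hydroxy member, and at the transition state of the hydrogen member, C8-H8 and N4-H8 are about equally far along. Their lengths are where the optimised structures differ. For the bond to nitrogen, N4-H8 at the transition state of the hydroxy member, 1.18 Å, is shorter than that bond at the transition state of the hydrogen member, 1.22 Å. For the bond to the methane carbon, C8-H8 at the transition state of the hydroxy member, 1.55 Å, is longer than that bond at the transition state of the hydrogen member, 1.49 Å.

Where does each saddle point lie between its two sides? By the computed bond orders, the transition state is central in both members.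

What remains is the energy of the product side, where the reaction energy in electronic energy at B3LYP-D3/TZVP in the gas phase (between the molecules of the two sides, each as the data set optimised it on its own) for the hydrogen member, -14.3 kcal/mol, is lower than that for the hydroxy member, -12.1 kcal/mol.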